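Across `[N-:4]=[N+:3]=[O:1].CCC[CH:2]=[CH2:9]>>CCC[C@@H:2]1[O:1][N:3]=[N:4][CH2:9]1`, O1-C2 and N4-C9 have to be made, and no bond has to be broken outright. As drawn, from left to right, this step is a 1,3-dipolar cycloaddition of nitrous oxide to an alkene.

What does each molecule bring? Nitrous oxide is a chain of three atoms, N4, N3 and O1, drawn with a negative formal charge on N4 and a positive one on N3. The alkene has C2 and C9 as its double-bonded pair: C9 is a methylene end, and C2 carries one hydrogen and a propyl chain.

What becomes of the bonds already there? O1-N3 drops to a single bond, as does C2-C9.

What stands at the end? A five-membered ring of O1, N3, N4, C9 and C2, free of formal charges, with N4-N3 as its double bond. C2 is a stereocentre there, drawn as one configuration.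

Barriers are told in electronic energy, at B3LYP-D3(BJ)/def2-SVP; no structure was relaxed in a solvent model: each such model acts on the gas-phase geometries as they are; a barrier is counted from the separated molecules. In a conductor-like polarizable continuum model of acetonitrile this step's barrier is 22.2 kcal/mol; in the SMD (solvation model based on density) continuum model of acetonitrile it is 20.7 kcal/mol: a change of -1.5 kcal/mol. Taking the 284 counted steps of the class together, the same change of model shifts the barrier by -1.5 kcal/mol in the median, and by -1.9 kcal/mol to -1.2 kcal/mol in eight of ten; this step is one of the counted; it lies within that span. Turning to a further step of this class, its barrier in the conductor-like model of acetonitrile less 1.5 kcal/mol stands for the one in the SMD model of acetonitrile, the margin being 0.4 kcal/mol, the span's greatest distance from the median; no error of a continuum model is in that margin, only the spread of the shift. For the step at hand, 22.2 kcal/mol less 1.5 kcal/mol gives 20.7 kcal/mol, the very value computed in the SMD model of acetonitrile, to the tenth; without the 1.5 kcal/mol of the rule the gap is 1.5 kcal/mol.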